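Step for the notes: `CC[C:9](C)=[C:4]=O.CCC[CH:1]=[O:3]>>CCC[C@@H:1]1[C@:9](C)(CC)[C:4](=O)[O:3]1`. On the ketene `CC[C:9](C)=[C:4]=O`, C9 carries a methyl and an ethyl group, and C4 is the central carbon of the cumulated chain, double-bonded to C9 and to its own oxygen. On the partner `CCC[CH:1]=[O:3]`, butanal, C1 is the aldehyde carbon, carrying a propyl chain and one hydrogen, with O3 as its carbonyl oxygen.

As drawn, from left to right, this step is a [2+2] cycloaddition of a ketene with a carbonyl compound to a beta-lactone.

The product `CCC[C@H:1]1[O:3][C:4](=O)[C@@:9]1(C)CC` is one molecule with a four-membered ring. Two bonds are new on this side. C9-C1 forms between the substituted ketene carbon and the aldehyde carbon. C4-O3 forms between the central ketene carbon and the aldehyde oxygen. C9-C4 drops to a single bond. C1-O3 drops to a single bond as well. None of the drawn bonds breaks outright; what is gone is one of the two bonds in each of those double bonds. C9 is now a quaternary carbon, and C4 is the carbonyl carbon of the lactone, with O3 as the ring oxygen. The propyl chain on C1 and the methyl and ethyl groups on C9 stand on neighbouring ring atoms. C1 and C9 are both stereocentres in the product, with a configuration drawn at each; the two reactants have none.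

Energies, geometries and harmonic frequencies alike come from B3LYP-D3(BJ)/def2-SVP, gas phase; both reaction energies are differences between the separate, relaxed molecules of the two sides, product side less reactant side; in this class two molecules become one. A correction of +4.8 kcal/mol leads from this step's reaction energy of -34.1 kcal/mol in electronic energy to -29.3 kcal/mol with zero-point energy. Every vibration keeps some energy even at absolute zero, its zero-point energy; two molecules end as one, so free motion has turned into further vibrations, and the product side holds more zero-point energy. Whatever the class, over 22,029 computed steps in which two molecules become one, the largest with 28 non-hydrogen atoms, the corrections have their median at +4.5 kcal/mol; +3.4 kcal/mol to +5.6 kcal/mol holds four in five; without a class to go by, the estimate is the electronic reaction energy plus 4.5 kcal/mol, give or take 1.1 kcal/mol. That count is mostly of cycloadditions, though, and a whole class of any kind can lie outside its margin. Narrowed to this class (383 counted steps) the median correction is +4.8 kcal/mol and four in five fall between +4.2 kcal/mol and +5.2 kcal/mol; the step told here stands inside that range. On a further step of the class the estimate of the reaction energy with zero-point energy is its electronic reaction energy plus 4.8 kcal/mol, give or take 0.6 kcal/mol, as far as that range reaches from the median; it is the correction's spread that the margin measures: how accurate the reaction energy is at this level is another matter. On this step the coarser rule gives -29.6 kcal/mol against -29.3 kcal/mol computed: 0.3 kcal/mol apart, inside the coarser rule's margin of 1.1 kcal/mol. The class's rule on this step: -34.1 kcal/mol plus 4.8 kcal/mol gives -29.3 kcal/mol, which is the computed value to the tenth; on this step the class's rule is the closer of the two.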